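I start with what is drawn. The reactant is `C[c:7]1[c:6](N)[n:8]o[c:2]1O`, a five-membered ring that holds one oxygen and one nitrogen side by side. C7 carries a methyl group. C6 carries an amino group and is bonded to N8. C2 carries a hydroxyl group and is bonded to the ring oxygen. That oxygen links C2 and N8. So C2 and N8 are not bonded to each other, yet both hold the same oxygen.

The product is `C[C:7]1=[C:6](N)[N:8]2O[C:2]21O`. Now I read the difference. C2-N8 forms. That new bond runs across the ring. C2, N8 and the oxygen between them then make a small ring, fused to a four-membered ring of C2, C7, C6 and N8. In the product C6-C7 is drawn as a double bond, with the methyl and amino groups still on its two ends. C2 ends up with four single bonds: to the hydroxyl oxygen, to the ring oxygen, to C7 and to N8. No atom leaves and no hydrogen moves. At the saddle point the reacting atoms C2 and N8 form a ring of three atoms with the bridging oxygen.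

Next I need energies, and I fix the convention before any of them: barriers are counted from the minimum at the reactant end of the path; unless something else is named they are given in electronic energy, in the gas phase, at B3LYP-D3(BJ)/def2-SVP. The saddle point and the minima on both sides of it were optimised at that level. The other two levels are single points on those structures.

How high is the climb to close C2-N8? How much of it stays stored in the product? How does each answer move from one level to the next?

I take the barrier at all three levels in one go: keeping the structures of the saddle point and of the minima on both sides as B3LYP-D3(BJ)/def2-SVP gave them, the barrier in electronic energy above the minimum at the reactant end of the path in the gas phase is 77.9 kcal/mol at B3LYP-D3(BJ)/def2-SVP, 76.7 kcal/mol at M06-2X/def2-TZVP and 75.2 kcal/mol at ωB97M-V/def2-TZVP. Now the shifts, one level at a time. As for the second level, going from B3LYP-D3(BJ)/def2-SVP to M06-2X/def2-TZVP//B3LYP-D3(BJ)/def2-SVP, in electronic energy in the gas phase, lowers the barrier, counted from the minimum at the reactant end of the path, by 1.2 kcal/mol. As for the third, going from B3LYP-D3(BJ)/def2-SVP to ωB97M-V/def2-TZVP//B3LYP-D3(BJ)/def2-SVP, in electronic energy in the gas phase, lowers the barrier, counted from the minimum at the reactant end of the path, by 2.7 kcal/mol.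

Then the other end of the path. At the geometry's own level the calculation gives a reaction energy in electronic energy between the minima at the two ends of the path at B3LYP-D3(BJ)/def2-SVP in the gas phase that comes to 65.2 kcal/mol. For the second level it gives a reaction energy in electronic energy between the minima at the two ends of the path at M06-2X/def2-TZVP//B3LYP-D3(BJ)/def2-SVP in the gas phase that comes to 62.3 kcal/mol. For the third it gives a reaction energy in electronic energy between the minima at the two ends of the path at ωB97M-V/def2-TZVP//B3LYP-D3(BJ)/def2-SVP in the gas phase that comes to 61.5 kcal/mol.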